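All the forecaster had were the drawn structures and the list of bonds that change; it had no number from the calculation. The step reads `O=S(=O)(Nc1ccc(-c2ccnc([CH:4]=[CH2:7])c2)cc1)c1cc(C(F)(F)F)cc(C(F)(F)F)c1.C[N:3](C)[CH2:6]>>C[N:3](C)[CH2:6][CH2:7][CH:4]c1cc(-c2ccc(NS(=O)(=O)c3cc(C(F)(F)F)cc(C(F)(F)F)c3)cc2)ccn1`. The change drawn is an attack of a carbon radical at the methylene end of a vinyl arene.

In the drawing, C6 of the dimethylaminomethyl radical carries the unpaired electron and is attached to N3, which bears two methyl groups. C7 is the methylene end of the vinyl group, and C4 joins that group to the pyridine ring. The far end of the substrate carries a sulfonamide with two trifluoromethyl groups on its aryl ring. The C7-C6 bond forms, and the C7-C4 double bond becomes single, which leaves the radical on C4.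

The forecaster reasoned that the lone pair on N3 would make the radical strongly nucleophilic. It reasoned that the pyridine ring should make the alkene electron-poor, and it expected this polar match to lower the barrier. The forecaster judged that the new radical at C4 would spread into the ring, much like a benzylic radical. A clearly exothermic step was expected, and the forecaster inferred an early transition state with a long forming bond and little distortion of the vinyl group. The forecaster thought the large substrate would bind the radical through dispersion contacts. It reasoned that part of this binding should be lost at the transition state, which would raise the barrier counted from the bound partners. It expected only a slight entropy charge on top, since the two partners would be associated. The forecaster concluded with one figure for that barrier, and it guessed the C7-C6 distance at the saddle point as well.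

Values are gas-phase free energy (298 K, 1 atm, low modes after Grimme), measured from the complex of the two partners. The origin of both geometries and energies is the neural network potential OrbMol v2.

The step comes with a reaction energy of -19.4 kcal/mol from the first minimum to the last. For the barrier itself, the calculation finds a 4.4 kcal/mol barrier. The blind forecast of 7.0 kcal/mol for the barrier ended up 2.6 kcal/mol too high. The barrier counts from one conformer and arrangement of the partners, and a lower one may exist.

The vinyl bond shows a C7-C4 length of 1.33 Å at the reactant end, a C7-C4 distance of 1.35 Å at the transition state and a C7-C4 distance of 1.48 Å at the product end of the path. The radical's own bond to nitrogen gives N3-C6 of length 1.38 Å at the reactant end of the path, an N3-C6 distance of 1.37 Å at the transition state and an N3-C6 distance of 1.45 Å at the path's product end. For the new bond, the optimised structures show a C7-C6 distance of 1.55 Å in the path's last minimum and a C7-C6 distance of 2.39 Å at the transition state. The forecast of 2.37 Å for C7-C6 came out 0.02 Å too short. The potential imitates ωB97M-V/def2-TZVPD.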